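Two bonds have to be made in `Fc1cccc([N:9]=[N+:3]=[N-:4])c1.N#C[C:5]#[C:2]C#N>>N#C[c:5]1[n:9](-c2cccc(F)c2)[n:3][n:4][c:2]1C#N`: N9-C5 and N4-C2. No bond on that drawing breaks outright. On the left, N9 carries the aryl ring with its fluorine, N3 stands in the middle of the azide and N4 is its open end. C5 and C2 are the two alkyne carbons, and each of them holds a cyano group. On the right, those atoms have closed into one ring, with the aryl ring still on N9 and a cyano group still on each of C5 and C2.

As drawn, from left to right, this step is a 1,3-dipolar cycloaddition of an azide to an alkyne.

Anyone planning to run this wants a barrier, and anyone reading such a barrier in a paper needs to see how much it depends on the level chosen. The saddle point and the minima on both sides were optimised at B3LYP-D3(BJ)/def2-SVP, and each of the other levels here is a single point on those structures. How high is the barrier, then, and what does each change of level do to it? The level is B3LYP-D3(BJ)/def2-SVP in the gas phase, the energies are given in electronic energy and a barrier is counted from the separated molecules, unless something else is named.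

Start with the change that keeps the functional and swaps the basis set: from B3LYP-D3(BJ)/def2-SVP to B3LYP-D3(BJ)/6-31G(d)//B3LYP-D3(BJ)/def2-SVP the barrier, counted from the separated molecules, falls by 1.5 kcal/mol; both barriers are in electronic energy in the gas phase. Now both the functional and the basis set are swapped, and from B3LYP-D3(BJ)/def2-SVP to M06-2X/6-311+G(d,p)//B3LYP-D3(BJ)/def2-SVP the barrier, counted from the separated molecules, rises by 4.2 kcal/mol; both barriers are in electronic energy in the gas phase. One more swap of both makes the final case, and from B3LYP-D3(BJ)/def2-SVP to ωB97X-D/def2-TZVP//B3LYP-D3(BJ)/def2-SVP the barrier, counted from the separated molecules, rises by 6.5 kcal/mol; both barriers are in electronic energy in the gas phase.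

With those shifts in hand, what are the barriers themselves? Keeping the structures of the saddle point and of the minima on both sides as B3LYP-D3(BJ)/def2-SVP gave them, the barrier in electronic energy above the separated molecules in the gas phase is 13.1 kcal/mol at B3LYP-D3(BJ)/def2-SVP, 11.6 kcal/mol at B3LYP-D3(BJ)/6-31G(d), 17.3 kcal/mol at M06-2X/6-311+G(d,p) and 19.6 kcal/mol at ωB97X-D/def2-TZVP.

Now the two ends of the reaction: how much energy separates the azide and the alkyne from the ring? For the geometry's own level, the calculation comes to a reaction energy that comes to -64.4 kcal/mol in electronic energy between the separate, relaxed molecules of the two sides at B3LYP-D3(BJ)/def2-SVP in the gas phase. With the basis set swapped, the figure is a reaction energy that comes to -66.4 kcal/mol in electronic energy between the separate, relaxed molecules of the two sides at B3LYP-D3(BJ)/6-31G(d)//B3LYP-D3(BJ)/def2-SVP in the gas phase. Next stands a reaction energy that comes to -67.8 kcal/mol in electronic energy between the separate, relaxed molecules of the two sides at M06-2X/6-311+G(d,p)//B3LYP-D3(BJ)/def2-SVP in the gas phase. The final case is a reaction energy that comes to -67.5 kcal/mol in electronic energy between the separate, relaxed molecules of the two sides at ωB97X-D/def2-TZVP//B3LYP-D3(BJ)/def2-SVP in the gas phase.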